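I start with what is drawn. The reactant is `FC(F)[C:1]([S:9][CH2:3][CH:8]=[CH2:6])=[CH2:7]`. C1 carries a difluoromethyl group, a terminal methylene C7 through a double bond, and the sulfur S9. On its other side S9 holds the methylene C3. C3 leads to C8, and C8 is doubly bonded to the terminal methylene C6. I have an allyl arm and a vinyl arm, both hung on one sulfur.

Now the product, `FC(F)[C:1](=[S:9])[CH2:7][CH2:6][CH:8]=[CH2:3]`. C7-C6 forms. S9-C3 breaks. C1-S9 rises to a double bond, and C3-C8 does as well. C7-C1 drops to a single bond, and so does C8-C6. I count the reacting atoms: S9, C3, C8, C6, C7, C1. At the transition state they form a ring of six atoms, and its shape is a chair.

What would one expect from the structures alone? The forecaster reasoned that the six atoms would trade their bonds around the ring in one go. It expected a single transition state with no intermediate, so the path should run in one stage. The forecaster thought the bond from sulfur to C3 to be long and weak. It also thought that sulfur would steady the allyl arm as it comes away. The forecaster concluded that S9-C3 would change before C7-C6. The forecaster judged a thiocarbonyl to be a less rewarding product than a carbonyl, so the transition state should lie near the middle of the path. For the height, the forecaster reasoned that the weak bond to sulfur would make the step cheaper than in an oxygen analogue. It thought the difluoromethyl group would pull electron density from the vinyl arm, and that this would push the cost back up somewhat.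

Now I walk the path. I settle the conventions before any number: the level is B3LYP-D3(BJ)/def2-SVP in the gas phase and the energies are given in electronic energy, unless something else is named; a barrier is counted from the minimum at the reactant end of the path. One more: the bond orders are of Wiberg's kind, in the IAO basis and the charges are IAO charges.

I commit to watching two bonds, the one to sulfur and the one between the two methylene ends. On the way up, at 26% of the stretch of the path in which the bonds change the electronic energy at B3LYP-D3(BJ)/def2-SVP in the gas phase is 12.3 kcal/mol above the minimum at the reactant end of the path, with C7-C6 at 2.40 Å (bond order 0.17), S9-C3 at 2.13 Å (0.73).

Next question: where is the top? In the calculation, the transition state comes at 47% of the stretch of the path in which the bonds change. On the location, the blind forecast that the transition state would be central holds: judged by how far the bond changes have come, the transition state is central.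

How high is that top? The climb comes out as a barrier in electronic energy above the minimum at the reactant end of the path at B3LYP-D3(BJ)/def2-SVP in the gas phase that comes to 16.9 kcal/mol. The same geometries at the second level give a barrier in electronic energy above the minimum at the reactant end of the path at ωB97M-V/def2-TZVP//B3LYP-D3(BJ)/def2-SVP in the gas phase that comes to 23.3 kcal/mol. About the height: the blind forecast of 27.0 kcal/mol for the barrier in electronic energy above the minimum at the reactant end of the path at B3LYP-D3(BJ)/def2-SVP in the gas phase was 10.1 kcal/mol too high.

Which of my two bonds goes when? I look at the midpoints. For the bond to sulfur, S9-C3 reaches half of its change at 46% of the stretch of the path in which the bonds change. For the new carbon-carbon bond, C7-C6 reaches half of its change at 50% of that stretch. As for the sequence, the blind forecast that S9-C3 would change before C7-C6 along the path stays open: the calculation does not settle it.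

I move on past the top and look at the same two bonds again. There, at 75% of the stretch of the path in which the bonds change the electronic energy at B3LYP-D3(BJ)/def2-SVP in the gas phase is 6.4 kcal/mol above the minimum at the reactant end of the path, with C7-C6 at 1.68 Å (bond order 0.85), S9-C3 at 2.57 Å (0.16).

One question is left, the number of stages. The blind forecast that the path would run in one stage holds: the path has a single stage.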